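What exactly is "the barrier" of this step, if every calculation quotes its own number for it?

Let us start from the molecules themselves: `C/[N+:5]([O-:9])=[CH:1]/C#N.CC/[CH:2]=[N:4]/C>>CC[C@H:2]1[O:9][N:5](C)[C@@H:1](C#N)[N:4]1C`. On the nitrone side, C1 carries the cyano group and one hydrogen and is double-bonded to N5, while N5 carries a methyl group and O9. On the imine side, C2 carries the ethyl group, N4 carries a methyl group, and C2 and N4 are double-bonded to each other.

The step drawn here, read from left to right, is a 1,3-dipolar cycloaddition of a nitrone to an imine.

The new bonds are C1-N4 and O9-C2, and C1-N5 and N4-C2 each drop to a single bond. The reacting atoms form a ring of five atoms at the transition state, and its shape is exo.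

Now to your question, which really comes in several parts. How high does the saddle point stand? How far does that number move when the method changes on the same structures? What does a continuum solvent do to it? And where does the step end?

Any barrier needs its terms named, so let us fix them. Here the level is ωB97M-V/def2-TZVP//B3LYP-D3(BJ)/def2-SVP in the gas phase, energies are told in electronic energy and a barrier is measured from the separated molecules, save where something else is named. On that footing, the saddle point of this step has a barrier of 14.4 kcal/mol above the separated molecules, in electronic energy at ωB97M-V/def2-TZVP//B3LYP-D3(BJ)/def2-SVP in the gas phase.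

Next, take the method of calculation. Level after level on the same structures (the saddle point and the minima on both sides, from B3LYP-D3(BJ)/def2-SVP), the barrier in electronic energy above the separated molecules in the gas phase reads 11.8 kcal/mol at B3LYP-D3(BJ)/def2-SVP, 15.6 kcal/mol at M06-2X/def2-TZVP, 13.2 kcal/mol at ωB97X-D/def2-SVP, 17.4 kcal/mol at ωB97X-D/def2-TZVP and 14.4 kcal/mol at ωB97M-V/def2-TZVP. All of these numbers belong to one saddle point.

It helps to measure each against the level that supplied the geometry. In electronic energy in the gas phase, the change from B3LYP-D3(BJ)/def2-SVP to M06-2X/def2-TZVP//B3LYP-D3(BJ)/def2-SVP raises the barrier, counted from the separated molecules, by 3.8 kcal/mol. Staying with the smaller basis, in electronic energy in the gas phase, the change from B3LYP-D3(BJ)/def2-SVP to ωB97X-D/def2-SVP//B3LYP-D3(BJ)/def2-SVP raises the barrier, counted from the separated molecules, by 1.4 kcal/mol. With the same functional on the larger basis, in electronic energy in the gas phase, the change from B3LYP-D3(BJ)/def2-SVP to ωB97X-D/def2-TZVP//B3LYP-D3(BJ)/def2-SVP raises the barrier, counted from the separated molecules, by 5.6 kcal/mol.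

Last comes the medium, one solvent at a time. Going from the gas phase to a conductor-like polarizable continuum model of acetonitrile at B3LYP-D3(BJ)/def2-SVP, in electronic energy, raises the barrier, counted from the separated molecules, by 3.3 kcal/mol. For the same solvent, going from the gas phase to the SMD (solvation model based on density) continuum model of acetonitrile at B3LYP-D3(BJ)/def2-SVP, in electronic energy, raises the barrier, counted from the separated molecules, by 3.3 kcal/mol. Then the other solvent enters: going from the gas phase to a conductor-like polarizable continuum model of toluene at B3LYP-D3(BJ)/def2-SVP, in electronic energy, raises the barrier, counted from the separated molecules, by 1.8 kcal/mol. Once more for that solvent, going from the gas phase to the SMD (solvation model based on density) continuum model of toluene at B3LYP-D3(BJ)/def2-SVP, in electronic energy, raises the barrier, counted from the separated molecules, by 2.4 kcal/mol.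

So where does the step lead? The step has a reaction energy that comes to -11.0 kcal/mol between the minima at the two ends of the path, in electronic energy at B3LYP-D3(BJ)/def2-SVP in the gas phase. It also has a reaction energy that comes to -18.4 kcal/mol between the minima at the two ends of the path, in electronic energy at ωB97M-V/def2-TZVP//B3LYP-D3(BJ)/def2-SVP in the gas phase.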